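Let us start with what the drawing gives us, the methyl member: `[cH:9]1[cH:5][n:3][n:7][cH:6][n:11]1.C[C:2](C)=[CH2:10]>>C[C:2]1(C)[C@H:5]2[CH:9]=[N:11][C@H:6]([N:7]=[N:3]2)[CH2:10]1`. We have the six-membered ring `[cH:9]1[cH:5][n:3][n:7][cH:6][n:11]1` and the alkene `[CH2:10]=[C:2](C)C`, and the isopropyl member keeps that ring and brings `[CH2:10]=[C:2](C)C(C)C` as its alkene. C10 is the methylene end of the alkene in both members. C2 is the other alkene carbon, and in the methyl member we see two methyl groups on it. In the isopropyl member we see one methyl group and one isopropyl group there. Two bonds form, C5-C2 and C6-C10. The group we have changed therefore sits directly on an atom that gains a bond, and next to C10. Looking across to the drawn adduct, we see a bridged bicycle with C5 and C6 as bridgeheads: N3-N7 rises to a double bond, C9-N11 rises to a double bond, and C2-C10 drops to a single bond.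

What should one group do at C2? The forecaster reasoned that an isopropyl group would donate slightly more than a methyl group and help the cycloaddition a little. The forecaster judged that this electronic help would be small. The larger effect was expected at C2 as that carbon turned quaternary. The branched group would have to turn its methine hydrogen toward the ring or push one of its methyl groups against it. The forecaster thought that either arrangement would carry a penalty that dispersion should partly offset. The forecaster concluded that the methyl member would have the lower barrier and guessed a size for the gap.

Energies are given in electronic energy at ωB97M-V/def2-TZVP//B3LYP-D3(BJ)/def2-SVP in the gas phase, unless something else is named, and a barrier is counted from the separated molecules. The blind forecast that the methyl member would have the lower barrier holds: the barrier in electronic energy above the separated molecules at ωB97M-V/def2-TZVP//B3LYP-D3(BJ)/def2-SVP in the gas phase for the isopropyl member, 22.1 kcal/mol, is higher than that for the methyl member, 20.5 kcal/mol. On the size of the gap, the blind forecast of 1.5 kcal/mol for the gap by which the methyl member would lie below the other, both barriers taken in electronic energy above the separated molecules at ωB97M-V/def2-TZVP//B3LYP-D3(BJ)/def2-SVP in the gas phase, came out 0.1 kcal/mol too small, which counts as a hit. Going from the methyl member to the isopropyl member, the barrier in electronic energy above the separated molecules at ωB97M-V/def2-TZVP//B3LYP-D3(BJ)/def2-SVP in the gas phase of the isopropyl member lies 1.6 kcal/mol above that of the methyl member.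

Now we go to the saddle point of each member. The changed group stands on C2. The bond to ask about is C5-C2, and then C6-C10 at the methylene end. How far has each come, and what charge sits on the four carbons they join? Charges are IAO charges and bond orders are Wiberg bond orders in the IAO basis, at B3LYP-D3(BJ)/def2-SVP. Bond by bond and atom by atom, the two members are about the same in the share of its change in bond order that C5-C2 has made, the share of its change in bond order that C6-C10 has made, the charge on C5, the charge on C6, the charge on C2 and the charge on C10, all at the transition state. Where on the path do the saddle points stand? The transition state is central in both members.

Now the other end of the step, the adducts `CC1(C)C[C@@H]2N=C[C@H]1N=N2` and `CC(C)[C@@]1(C)C[C@@H]2N=C[C@H]1N=N2`. The reaction energy in electronic energy between the separate, relaxed molecules of the two sides at ωB97M-V/def2-TZVP//B3LYP-D3(BJ)/def2-SVP in the gas phase for the methyl member, -17.8 kcal/mol, and that for the isopropyl member, -17.5 kcal/mol, are about the same. One last pair of barriers goes on the board: the barrier in electronic energy above the separated molecules at B3LYP-D3(BJ)/def2-SVP in the gas phase for the methyl member, 16.8 kcal/mol, is lower than that for the isopropyl member, 17.9 kcal/mol.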